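The bonds to be made and broken carry their atom labels in the reaction as drawn, `[H]/[N:8]=[CH:6]\N.NN[CH2:1][OH:4]>>N[CH2:6][NH2:8].NN[CH:1]=[O:4]`. The steps classed with this one are steps that start from two molecules, taken from a public data set and computed anew; they share one pattern of bonds with it: a carbon-hydrogen bond forms, a hydrogen-nitrogen bond forms, a carbon-hydrogen bond breaks, a hydrogen-oxygen bond breaks, a carbon-oxygen single bond becomes a double bond and a carbon-nitrogen double bond becomes a single bond. In the steps of one class the same bonds change and the same ones share an atom; the members have at most 8 non-hydrogen atoms.

C6-H1 and N8-H4 have to be made; H1-C1 and H4-O4 have to be broken. One partner is formamidine: C6 carries one hydrogen and an amino group and is double-bonded to N8, which carries one hydrogen of its own. The other partner is a hydrazine with a hydroxymethyl group on one nitrogen, and its other nitrogen is a terminal amino group. C1 carries two hydrogens, one of them H1, and is bonded to that substituted nitrogen and to O4, which carries H4. Both reactants are open-chain and uncharged as drawn. Both transferred hydrogens leave the hydrazine partner and arrive at the two ends of one carbon-nitrogen double bond: H1 passes from C1 to C6, and H4 passes from O4 to N8. At the saddle point the reacting atoms C6, H1, C1, O4, H4 and N8 form a ring of six atoms. New in the products are methanediamine, in which C6-N8 has dropped to a single bond and C6 bears two amino groups and two hydrogens, and a formyl group on the hydrazine, in which C1-O4 has risen to a double bond and C1 bears one hydrogen.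

Electronic energies in the gas phase, barriers from the separated molecules; both levels on geometries from B3LYP-D3(BJ)/def2-SVP. Between M06-2X/def2-TZVP and ωB97M-V/def2-TZVP this step's barrier moves by -0.3 kcal/mol: from 32.4 kcal/mol to 32.1 kcal/mol. For that change the class's median is 0.0 kcal/mol over 31 steps computed alike; eight of ten lie between -1.0 kcal/mol and +0.5 kcal/mol; this step lies inside that span. A small median move, 0.0 kcal/mol: the allowance is what to mind; what carries over to a next step computed alike is the barrier at M06-2X/def2-TZVP plus the class's median, with an allowance of 1.0 kcal/mol, as an estimate of the barrier at ωB97M-V/def2-TZVP: it held in eight of ten or more of these steps. For this step the sum of 32.4 kcal/mol and the median is 32.4 kcal/mol; the barrier at ωB97M-V/def2-TZVP is 32.1 kcal/mol, 0.3 kcal/mol away, within the allowance; without the median the distance is 0.3 kcal/mol. This step belongs to the 31 steps counted.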